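Start with what the drawing of `C/[N:2]=[C:1](N)/[CH:4]=[N:5]\N` shows. C1 carries an amino group and is double-bonded to N2, which bears a methyl group. C1 is also joined by a single bond to C4, a carbon with one hydrogen, and C4 is double-bonded to N5, which carries an amino group of its own. The chain N2, C1, C4, N5 therefore has a nitrogen at each end.

In the product `C[n:2]1[n:5](N)[cH:4][c:1]1N` those two end nitrogens are joined. N5-N2 forms, and that is the only new bond of the step. Within the chain the double bonds trade places: C1-N2 drops to a single bond, C1-C4 rises to a double bond, C4-N5 drops to a single bond. The substituents stay where they were, the methyl group on N2, one amino group on C1 and the other on N5. At the saddle point the reacting atoms form a ring of four atoms.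

The saddle point and the minima on both sides of it were optimised at B3LYP-D3(BJ)/def2-SVP, and the other levels are single points on those structures. What does a change of level do to the height of this barrier? How high is the barrier at each level? What does the ring closure cost or return between the two minima?

A convention comes before any energy: energies are given in electronic energy at B3LYP-D3(BJ)/def2-SVP in the gas phase, unless something else is named, and a barrier is counted from the minimum at the reactant end of the path.

The shifts come before the heights. With the dispersion term left out, set against B3LYP-D3(BJ)/def2-SVP, B3LYP/def2-SVP//B3LYP-D3(BJ)/def2-SVP moves the barrier, counted from the minimum at the reactant end of the path, by 0.7 kcal/mol, which counts as about the same, both in electronic energy in the gas phase. Next level: set against B3LYP-D3(BJ)/def2-SVP, M06-2X/def2-TZVP//B3LYP-D3(BJ)/def2-SVP raises the barrier, counted from the minimum at the reactant end of the path, by 3.6 kcal/mol, both in electronic energy in the gas phase. For the remaining one, set against B3LYP-D3(BJ)/def2-SVP, ωB97M-V/def2-TZVP//B3LYP-D3(BJ)/def2-SVP raises the barrier, counted from the minimum at the reactant end of the path, by 1.2 kcal/mol, both in electronic energy in the gas phase.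

Now the heights, in the same order of levels: keeping the structures of the saddle point and of the minima on both sides as B3LYP-D3(BJ)/def2-SVP gave them, the barrier in electronic energy above the minimum at the reactant end of the path in the gas phase is 72.3 kcal/mol at B3LYP-D3(BJ)/def2-SVP, 72.9 kcal/mol at B3LYP/def2-SVP, 75.9 kcal/mol at M06-2X/def2-TZVP and 73.5 kcal/mol at ωB97M-V/def2-TZVP.

The ring closure has its own energy balance. At the geometry's own level the calculation finds a reaction energy of 59.6 kcal/mol in electronic energy between the minima at the two ends of the path at B3LYP-D3(BJ)/def2-SVP in the gas phase. The single point with the dispersion term left out yields a reaction energy of 59.7 kcal/mol in electronic energy between the minima at the two ends of the path at B3LYP/def2-SVP//B3LYP-D3(BJ)/def2-SVP in the gas phase. Then comes a reaction energy of 55.2 kcal/mol in electronic energy between the minima at the two ends of the path at M06-2X/def2-TZVP//B3LYP-D3(BJ)/def2-SVP in the gas phase. The list closes with a reaction energy of 54.3 kcal/mol in electronic energy between the minima at the two ends of the path at ωB97M-V/def2-TZVP//B3LYP-D3(BJ)/def2-SVP in the gas phase.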